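Take the reaction as drawn, `Clc1cccc([C@H:9]([O:1][CH:5]=[CH2:2])[CH:7]=[CH2:6])c1>>Clc1cccc(/[CH:9]=[CH:7]/[CH2:6][CH2:2][CH:5]=[O:1])c1`, and look at what sits on the reacting atoms. The step drawn here, read from left to right, is a Claisen-type [3,3]-sigmatropic rearrangement of an allyl vinyl or allyl aryl ether, sulfide or amine. What sits on C9? Four things: a hydrogen, the ether oxygen O1, the vinyl carbon C7, and a phenyl ring that carries a chlorine meta to C9. So C9 is a stereocentre, drawn with one defined configuration. What about O1? It carries C9 on one side and C5 on the other, and C5 bears one hydrogen and a double bond to the terminal methylene carbon C2. Back on C9, you find that C7 bears one hydrogen and a double bond to a second terminal methylene carbon, C6. The chain runs C2, C5, O1, C9, C7, C6, with a double bond at each end and with both methylene ends unsubstituted. The chlorine stands on the ring, outside that chain of six atoms.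

Which bonds change? C2-C6 forms, joining the two methylene ends. O1-C9 breaks. C5-O1 rises to a double bond, and so does C9-C7. C2-C5 drops to a single bond, and so does C7-C6. At the saddle point the six reacting atoms form a ring, and its shape is a chair.

And what is new in the product, an open chain? C5 keeps its hydrogen and now holds O1 as the oxygen of an aldehyde group. C2 and C6 are methylene groups bonded to each other. C9 is no longer a stereocentre: it bears its hydrogen and the chlorinated ring on a trans double bond to C7.

Gas phase, electronic energies, barriers from the reactant at its lowest located minimum; the geometries come from B3LYP-D3(BJ)/def2-SVP. At M06-2X/def2-TZVP this step's barrier is 31.6 kcal/mol, at ωB97M-V/def2-TZVP 30.6 kcal/mol: a move by -1.0 kcal/mol. The class's own record, 2,091 steps computed alike: a median move of -1.1 kcal/mol, eight of ten from -1.6 kcal/mol to -0.2 kcal/mol: this step lies inside that span. In eight of ten or more of these steps the class's median, added to the barrier at M06-2X/def2-TZVP, gave the barrier at ωB97M-V/def2-TZVP to within 0.9 kcal/mol: on a next step of the class computed alike allow for that much. Tried on this step: 30.5 kcal/mol expected, 30.6 kcal/mol found at ωB97M-V/def2-TZVP: off by 0.1 kcal/mol, inside the allowance.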